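In `Cc1ccc(/[N:6]=[CH:1]/[O:7][c:3]2ccccc2)cc1>>Cc1ccc([N:6]([CH:1]=[O:7])[c:3]2ccccc2)cc1`, which bonds change between the labelled atoms, what sits at those atoms, and what barrier does the step have? As drawn, from left to right, this step is a Chapman rearrangement.

The bond to be made is C3-N6 and the bond to be broken is C3-O7. Two further bonds change their order in the same step: O7-C1 rises to a double bond and C1-N6 drops to a single bond.

The reactant `Cc1ccc(/[N:6]=[CH:1]/[O:7][c:3]2ccccc2)cc1` is built around one carbon, C1, which bears a hydrogen, a double bond to N6 and a single bond to O7. N6 carries a benzene ring that has a methyl group opposite the ring carbon bonded to N6. The C1-N6 double bond is drawn with this ring and O7 on opposite sides. O7 carries a plain phenyl ring, and C3 is the carbon of that ring bonded to O7. C3 has two ring neighbours besides O7 and bears no hydrogen. The four reacting atoms are connected in a row, C3, O7, C1, N6, so the new bond joins the two ends of this chain. The methyl group is part of no bond that changes, and both rings keep their six atoms.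

In the product `Cc1ccc([N:6]([CH:1]=[O:7])[c:3]2ccccc2)cc1`, the new C3-N6 bond gives N6 three carbon neighbours: C1, C3 and the ring carbon of the methyl-bearing ring. O7 is now the oxygen of a formyl group, bonded to C1 alone, and C1 keeps its hydrogen.

Electronic energies in the gas phase, barriers from the reactant at its lowest located minimum; both levels on geometries from B3LYP-D3(BJ)/def2-SVP. This step's barrier reads 48.4 kcal/mol at M06-2X/def2-TZVP and 44.9 kcal/mol at ωB97M-V/def2-TZVP, a move by -3.5 kcal/mol. The class's own record, 117 steps computed alike: a median move of -3.1 kcal/mol, eight of ten from -3.9 kcal/mol to -2.7 kcal/mol: this step lies inside that span. A next step of this class computed alike: its barrier at M06-2X/def2-TZVP plus the class's median, give or take 0.8 kcal/mol, is what to expect at ωB97M-V/def2-TZVP: it held in eight of ten or more of these steps. For this step the sum is 45.3 kcal/mol and the barrier at ωB97M-V/def2-TZVP 44.9 kcal/mol: 0.4 kcal/mol apart, within the allowance; taken as it is, the barrier at M06-2X/def2-TZVP misses that at ωB97M-V/def2-TZVP by 3.5 kcal/mol; this step is one of the 117 steps counted.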